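In the alkyne `[CH:1]#[C:3]Cc1cccnc1`, C1 is the terminal carbon and carries a hydrogen, while C3, the internal alkyne carbon, carries a methylene group that links it to a pyridine ring at the position meta to the ring nitrogen. In the partner `[N-:2]=[N+:6]=[O:4]`, N2 is the terminal nitrogen with a formal negative charge, N6 the central nitrogen with a formal positive charge, and O4 the terminal oxygen; N6 is drawn with a double bond to each of them. The reaction as drawn is `[N-:2]=[N+:6]=[O:4].c1cncc(C[C:3]#[CH:1])c1>>c1cncc(C[c:3]2[n:2][n:6][o:4][cH:1]2)c1`. The step drawn here, read from left to right, is a 1,3-dipolar cycloaddition of nitrous oxide to an alkyne. The only product, `c1cncc(C[c:3]2[cH:1][o:4][n:6][n:2]2)c1`, contains all the atoms of both reactants and is built on a five-membered ring of O4, N6, N2, C3 and C1. Two bonds are new on the product side: O4-C1 forms between the oxygen end of nitrous oxide and the hydrogen-bearing alkyne carbon, and N2-C3 forms between the nitrogen end and the methylene-bearing alkyne carbon. The triple bond between C1 and C3 is gone, as are the formal charges on N2 and N6. The methylene group now links the pyridine ring to the new ring at C3. The geometries come from B3LYP-D3(BJ)/def2-SVP and stay the same at both levels; reaction energies are differences between the separate, relaxed molecules of the two sides; the energies are electronic, in the gas phase. This step's reaction energy reads -44.9 kcal/mol at B3LYP-D3(BJ)/def2-SVP and -39.3 kcal/mol at B3LYP-D3(BJ)/def2-TZVP: the reaction energy shifts by +5.6 kcal/mol. Over 119 counted steps of this class, the same change of level shifts the reaction energy by +5.8 kcal/mol in the median, by +5.3 kcal/mol to +6.3 kcal/mol in eight of ten; this step is among those counted and lies inside that span. As to a further step of the class, add 5.8 kcal/mol to the value at B3LYP-D3(BJ)/def2-SVP, and the result estimates that step's reaction energy at B3LYP-D3(BJ)/def2-TZVP; 0.5 kcal/mol is the margin, as far as that span reaches from the median; the margin tells how well the one level can stand in for the other in this class, not how accurate either is. Worked on this step, -44.9 kcal/mol plus 5.8 kcal/mol makes -39.1 kcal/mol; the calculation at B3LYP-D3(BJ)/def2-TZVP has -39.3 kcal/mol; the two values lie 0.2 kcal/mol apart, inside the margin; if the 5.8 kcal/mol is left out, the gap comes to 5.6 kcal/mol.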